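On seeing the structures, the forecaster thought of a cycloaddition in which a five-membered ring with one oxygen atom meets a six-membered ring that bears two carbonyl groups and one fluorine. The assignment of atoms is read off the drawings: partner A is `[cH:4]1[cH:1][cH:7]o[cH:3]1`, which bears C1, C3, C4 and C7, and partner B is `O=C1[CH:9]=[CH:2]C(=O)C(F)=C1`, which bears C2 and C9. C7 and C3 are the two carbons next to the ring oxygen of partner A. C2 and C9 are the ends of the double bond of partner B that carries only hydrogen atoms, and each of them stands next to a carbonyl carbon. In the step, C7-C9 forms and C3-C2 forms, C1-C4 rises to a double bond, and C7-C1, C4-C3 and C9-C2 each drop to a single bond. The product is `O=C1C=C(F)C(=O)[C@H:2]2[C@@H:9]1[C@@H:7]1[CH:1]=[CH:4][C@H:3]2O1`, with the oxygen as a bridge between C3 and C7.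

The forecaster reasoned that the two carbonyl groups and the remote fluorine should make the reacting double bond electron poor, so that it would pair well in polarity with an electron-rich ring. Against this, the forecaster argued that the five-membered ring would have to give up its cyclic stabilisation, which should make the climb harder than for an open diene. A barrier of middling height was therefore expected. For the new bonds the forecaster expected nearly equal lengths, since each carbon of the double bond should feel a neighbouring carbonyl group. The forecaster thought that the carbonyl group beside the fluorinated carbon would pull harder, but mistook C2 for the end that this would make more electrophilic, which is the far carbon C9, and so expected C3-C2 to be the shorter contact of the pair. The forecaster judged that the driving force would be small and that the loss of stabilisation would be spread over the whole path, so a transition state neither early nor late was expected.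

The optimised saddle point is the exo one, with the reacting atoms in a ring of six, and the path has a single stage. At one end of partner A the calculation finds a C7-C9 distance of 2.01 Å at the transition state. For this contact, the forecast of 2.30 Å for C7-C9 is 0.29 Å longer than the calculated value. The other new bond shows a C3-C2 distance of 2.14 Å. The forecast of 2.24 Å for C3-C2 is 0.10 Å longer than the calculated value and counts as a hit. The guess that C3-C2 would be the shorter contact does not hold, however: C7-C9 is the shorter one. At the end of the path the same two contacts stand at a C7-C9 distance of 1.58 Å at the product end of the path and a C3-C2 distance of 1.59 Å.

The next question is how high the saddle point lies. A convention is needed here: unless something else is named, an energy here is an electronic energy at B3LYP-D3(BJ)/def2-TZVP on geometries from B3LYP-D3(BJ)/def2-SVP in the gas phase, and a barrier is counted from the separated molecules. On the geometry's own level the climb can be taken apart: the 24.9 kcal/mol of electronic energy to distort partner A, the 14.9 kcal/mol of electronic energy to distort partner B and the electronic interaction energy of -27.4 kcal/mol between them add up to the barrier of 12.4 kcal/mol in electronic energy above the separated molecules at B3LYP-D3(BJ)/def2-SVP in the gas phase. With the bigger basis set the computed result is a 16.0 kcal/mol barrier in electronic energy above the separated molecules at B3LYP-D3(BJ)/def2-TZVP//B3LYP-D3(BJ)/def2-SVP in the gas phase. As to that height, the blind forecast of 16.0 kcal/mol for the barrier in electronic energy above the separated molecules at B3LYP-D3(BJ)/def2-TZVP//B3LYP-D3(BJ)/def2-SVP in the gas phase is exactly the calculated value and counts as a hit. The step ends at a reaction energy of -2.5 kcal/mol in electronic energy between the separate, relaxed molecules of the two sides at B3LYP-D3(BJ)/def2-TZVP//B3LYP-D3(BJ)/def2-SVP in the gas phase.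

What remains is where on the way from reactants to product the saddle point stands. A definition comes in at this point: by bond order is meant the Wiberg bond order in the IAO basis, by charge the IAO charge, at B3LYP-D3(BJ)/def2-SVP. In these terms C7-C9 has covered 54% of the way to its product bond order at the transition state, and C3-C2 has covered 45% of the way to its product bond order. Over the pair, the two forming bonds have made 49% of their change in bond order on average. The electron count of the fragments is also available: partner A has given up 0.22 e of charge at the transition state. Regarding the position along the path, the blind forecast that the transition state would be central holds: this is a central transition state. B3LYP-D3(BJ)/def2-TZVP puts this step's reaction energy too high: on the same geometries ωB97M-V/def2-TZVP gives -12.3 kcal/mol.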